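The bonds to be made and changed are read from the labelled reaction `COC(=O)c1cccc([C:6]#[N+:3][S-:4])c1.C[CH:8]=[CH2:5]>>COC(=O)c1cccc([C:6]2=[N:3][S:4][CH2:5][C@@H:8]2C)c1`. Two new bonds form, C6-C8 and S4-C5, and no bond is drawn as broken. C6-N3, a triple bond on the left, is a double bond on the right, and C8-C5 drops to a single bond. The left side holds two molecules. One is a methyl benzoate whose benzene ring carries, in the meta position to the ester group, a chain of three atoms: C6, N3 and S4. N3 bears a formal positive charge and S4 a formal negative charge. The other molecule is propene, with C8 as its inner alkene carbon and C5 as its methylene end. The right side holds one neutral molecule, and its new ring has five members: three carbon atoms, one nitrogen and one sulfur. As drawn, from left to right, this step is a 1,3-dipolar cycloaddition of a nitrile sulfide to an alkene.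

The reacting atoms can be taken one by one. C6 carries the aryl ring on both sides of the reaction. On that ring, one ring carbon lies between the carbon that bears C6 and the carbon that bears the ester group. N3 carries no group of its own: it is bonded to C6 and S4 alone, on both sides. S4 is the end of the chain, bonded to N3 alone in the reactant and to N3 and C5 in the product. C5 carries two hydrogens and no other group. C8 carries one hydrogen and the methyl group. The pairing as drawn joins the aryl-bearing C6 to the methyl-bearing C8, and the sulfur S4 to the unsubstituted C5. In the product the ring reads C6, N3, S4, C5, C8 and closes at C6, with C6-N3 as its one double bond. The aryl ring on C6 and the methyl group on C8 stand on neighbouring ring atoms. C8 now has four different substituents, namely hydrogen, the methyl group, C5 and C6, and it is drawn as a stereocentre of one configuration. The ester group is drawn unchanged.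

A bond's progress is the share made of its change in Wiberg bond order from end to end of the path; the energies, electronic, in the gas phase, at B3LYP-D3(BJ)/def2-SVP, count from the complex of the two partners. The barrier comes to 13.5 kcal/mol, the reaction energy to -37.1 kcal/mol. At the saddle point C6-C8 measures 2.28 Å (bond order 0.28) and S4-C5 measures 2.72 Å (bond order 0.26). There the two forming bonds have come 28% of their way on the mean; in its class, 410 steps computed alike, the median is 27% and eight of ten lie between 22% and 32%: this step lies inside that span. Cut in two at their median reaction energy, -33.6 kcal/mol, these steps part so: the more downhill half has its saddle points at a median of 26%, the other half at 29%: in this class the bonds have come less far at the saddle points of the more downhill steps; this step is of the more downhill half. Beside two other classes computed alike, from the most downhill on, each with its median reaction energy and the median of how far the bonds have come at its saddle points: this step's class, 410 steps: -33.6 kcal/mol, 27%; a transfer of two hydrogens from formic acid to a carbonyl group, drawn as one step, 66 steps: -17.7 kcal/mol, 42%; a loss of carbon monoxide from a pyrrole-2,3-dione to an imidoylketene, 49 steps: +39.7 kcal/mol, 75%. On a next step of this step's class allow for 5 points to either side of the class's median: eight of ten or more of its steps lie within that; less far the more downhill that next step is. With the geometries unchanged, a better level, ωB97M-V/def2-TZVP, gives this step a reaction energy of -47.0 kcal/mol. At ωB97M-V/def2-TZVP the median reaction energy for this step's class would be about -44 kcal/mol in place of -33.6 kcal/mol. At ωB97M-V/def2-TZVP the median reaction energy for the loss of carbon monoxide from a pyrrole-2,3-dione to an imidoylketene would be about +31 kcal/mol in place of +39.7 kcal/mol.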